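I read the drawing before anything else. The hydrogen member runs as `[CH2:1]=[N+:9]=[N-:4].c1ccc([C:5]#[CH:3])nc1>>c1ccc([C:5]2=[CH:3][N:4]=[N:9][CH2:1]2)nc1`. C1 is the carbon end of the diazo unit and carries two hydrogens. N4 is the terminal nitrogen. On the alkyne, C5 carries the pyridine ring and C3 carries one hydrogen. Two bonds form: C1-C5 and N4-C3. The product ring has five atoms: C1, C5, C3, N4 and N9.

The other member starts from `COC(=O)[CH:1]=[N+:9]=[N-:4]` with the same alkyne. One hydrogen on C1 is replaced there by a methoxycarbonyl group. The change sits directly on an atom that gains a bond. I fix that and go on.

From the structures alone, what should the ester do? The forecaster pictured the parent's carbon end as a strong nucleophile reaching toward the alkyne. The forecaster reasoned that the ester would draw electron density from C1 and lower the dipole's filled orbital. It thought the ester would also give up ground-state conjugation as C1 pyramidalised. The forecaster argued that the ester would be brought close to the pyridine ring, with some repulsion. The forecaster expected the hydrogen member to have the lower barrier, and it guessed a definite size for the gap.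

I turn to the barriers. Unless the sentence names something else, read every energy as electronic energy at ωB97M-V/def2-TZVP on geometries from B3LYP-D3(BJ)/def2-SVP in the gas phase and every barrier as measured from the separated molecules. The blind forecast that the hydrogen member would have the lower barrier holds: the barrier in electronic energy above the separated molecules at ωB97M-V/def2-TZVP//B3LYP-D3(BJ)/def2-SVP in the gas phase for the hydrogen member, 12.9 kcal/mol, is lower than that for the methoxycarbonyl member, 17.4 kcal/mol. The size of the gap comes next. The blind forecast of 3.5 kcal/mol for the gap by which the hydrogen member would lie below the other, both barriers taken in electronic energy above the separated molecules at ωB97M-V/def2-TZVP//B3LYP-D3(BJ)/def2-SVP in the gas phase, came out 1.0 kcal/mol too small, which counts as a hit. Set side by side, the barrier in electronic energy above the separated molecules at ωB97M-V/def2-TZVP//B3LYP-D3(BJ)/def2-SVP in the gas phase of the methoxycarbonyl member lies 4.5 kcal/mol above that of the hydrogen member.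

Now I look at each saddle point. The reacting atoms form a ring of five atoms in both members. The methoxycarbonyl member is s-cis: its carbonyl oxygen lies on the same side of its bond to C1 as the double bond C1-N9. Bond orders are Wiberg bond orders in the IAO basis, at B3LYP-D3(BJ)/def2-SVP.

The group stands on C1. I ask about C1-C5 now. The hydrogen member shows lengths of 2.22 Å for C1-C5 and 2.42 Å for N4-C3 at the transition state of the hydrogen member. The methoxycarbonyl member shows lengths of 2.22 Å for C1-C5 and 2.19 Å for N4-C3 at the transition state of the methoxycarbonyl member. The two members are about the same in the C1-C5 distance and the mean share of their change in bond order that the two forming bonds have made, all at the transition state.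

I take the other forming bond, N4-C3, on its own. N4-C3 at the transition state of the methoxycarbonyl member, 2.19 Å, is shorter than that bond at the transition state of the hydrogen member, 2.42 Å.

How evenly do the two forming bonds move? The synchronicity at the transition state of the methoxycarbonyl member, 0.98, is larger than that at the transition state of the hydrogen member, 0.82.

Where do the saddle points sit on the path? The transition state is early in both members.

Where does the step end? The reaction energy in electronic energy between the separate, relaxed molecules of the two sides at ωB97M-V/def2-TZVP//B3LYP-D3(BJ)/def2-SVP in the gas phase for the hydrogen member, -60.0 kcal/mol, is lower than that for the methoxycarbonyl member, -51.2 kcal/mol.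

Does the N4-C3 distance at the transition state go along with the barrier in this pair?

In this pair the lower barrier in electronic energy above the separated molecules at ωB97M-V/def2-TZVP//B3LYP-D3(BJ)/def2-SVP in the gas phase goes with the longer N4-C3 distance at the transition state.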